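The 3-pyridyl member is drawn as `[CH:3]#[CH:8].c1cncc([S:4][OH:5])c1>>c1cncc([S@:4]([CH:8]=[CH2:3])=[O:5])c1`, and the isobutyl member as `[CH:3]#[CH:8].CC(C)C[S:4][OH:5]>>CC(C)C[S@@:4]([CH:8]=[CH2:3])=[O:5]`.

The pair shown is made of two reactions of a single class: each time, from left to right as drawn, a syn addition of a sulfenic acid to an alkyne over five centres, giving the vinyl sulfoxide.

The 3-pyridyl member and the isobutyl member have the same alkyne on the left-hand side, acetylene, with its carbons labelled C3 and C8. Beside it stands a sulfenic acid in which S4 is bonded to O5 and O5 carries H5. The right-hand side of each reaction holds a single molecule, a vinyl sulfoxide, in which S4 bears O5 and a vinyl group. Two bonds are new on that side: C8-S4, which joins the carbon chain to sulfur, and C3-H5, which places the hydrogen on the other carbon. O5-H5 is gone, S4-O5 rises from a single to a double bond, and C3-C8, a triple bond on the left, drops to a double bond on the right. The one group that is changed is the substituent on S4: a pyridine ring in the 3-pyridyl member, an isobutyl group in the isobutyl member. On both sides of each reaction this group sits on S4, an atom whose bonds change. The attachment runs through a ring carbon in the 3-pyridyl member and through a methylene carbon in the isobutyl member.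

Structures are not part of the comparison: reactants and products are the gas-phase ones in both media; the reaction energies compared are electronic ones, from the single level B3LYP-D3(BJ)/def2-SVP; for both members the reaction energy is taken between the separate, relaxed molecules of the two sides, right-hand side less left-hand side; two reaction energies within 1.0 kcal/mol of each other are too close to call; otherwise the more negative one is named as the lower.

For the reaction energy in the gas phase the calculation returns -25.9 kcal/mol for the 3-pyridyl member and -28.0 kcal/mol for the isobutyl member; the two differ by 2.1 kcal/mol, with the isobutyl member the lower.

The 3-pyridyl member has a reaction energy of -23.9 kcal/mol in a conductor-like polarizable continuum model of acetonitrile, the isobutyl member one of -27.1 kcal/mol; the two differ by 3.2 kcal/mol, with the isobutyl member the lower.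

The difference, the isobutyl member's reaction energy less the 3-pyridyl member's, is what a formal exchange would cost or give: the isobutyl member's reaction forwards together with the 3-pyridyl member's backwards.

The 3-pyridyl member's reaction energy shifts by +2.0 kcal/mol between the gas phase and the conductor-like model of acetonitrile; the isobutyl member's shifts by +0.9 kcal/mol: the difference goes from -2.1 kcal/mol to -3.2 kcal/mol, a change of 1.1 kcal/mol.

For this class the count runs over 279 pairs, which draw on 200 reactions: a reaction energy shifts by 0.9 kcal/mol in the median, a difference by 0.5 kcal/mol (sizes only); eight in ten differences change by 1.0 kcal/mol at most; for the 191 pairs that can be ranked in the gas phase, the ranking in the conductor-like model of acetonitrile is the same in 176, reversed in none and too close to call in 15; this pair was itself counted for the class.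

On a further pair from this class, the difference in the gas phase is kept as the estimate in the conductor-like model of acetonitrile, with 1.0 kcal/mol either way covering eight cases out of ten; the ranking is kept in 176 of 191 ranked pairs; for a single reaction energy the median shift is 0.9 kcal/mol: above a difference's 0.5 kcal/mol, yet under twice that; the counts compare one setting with the other and give no verdict on the continuum model.

Held against that rule, this pair's difference changes by 1.1 kcal/mol, outside the rule's 1.0 kcal/mol; in the gas phase as in the conductor-like model of acetonitrile, the lower reaction energy belongs to the isobutyl member.

How often such an estimate holds was counted on some computed cases of the class; for further cases it may hold less often.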